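In the step `C/C(C(=O)N(C)C)=[C:9]1/[CH2:4][C:3](=O)[O:5]1>>CC(C(=O)N(C)C)=[C:9]=[CH2:4].O=[C:3]=[O:5]`, which bonds change between which labelled atoms, and how high is the barrier?

C9 carries a double bond out of the ring to a carbon that bears a methyl group and the dimethylamide group, and its neighbours in the ring are C4, a methylene carbon, and O5. The step drawn here, read from left to right, is a loss of carbon dioxide from a 4-alkylidene beta-lactone to an allene. The reactant `C/C(C(=O)N(C)C)=[C:9]1/[CH2:4][C:3](=O)[O:5]1` holds a four-membered ring of three carbons and one oxygen. C3 is a carbonyl carbon, bonded to C4 and O5, and bears a doubly bonded oxygen outside the ring. Two bonds break, C4-C3 and O5-C9. These two share no atom, so the ring comes apart into two molecules. The molecule with C4 and C9 is the allene `[CH2:4]=[C:9]=C(C)C(=O)N(C)C`: C4-C9 rises to a double bond, C9 now bears two double bonds, and C4 is a methylene end. The molecule with C3 and O5 is carbon dioxide `O=[C:3]=[O:5]`: C3-O5 rises to a double bond, and C3 now bears two double bonds to oxygen.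

B3LYP-D3(BJ)/def2-SVP, gas phase, for energies, geometries and harmonic frequencies alike; in this class one molecule passes through the saddle point, and both barriers count from the reactant at its lowest located minimum. A barrier with zero-point energy is the electronic barrier plus the change in the energy that vibrations retain at absolute zero. With zero-point energy the barrier of this step reads 42.6 kcal/mol, in electronic energy 45.6 kcal/mol: they differ by the correction, -3.0 kcal/mol. Four in five of 60 counted steps of the class show a correction from -3.3 kcal/mol to -2.7 kcal/mol, median -3.0 kcal/mol; this step's correction lies inside that range. A margin of 0.3 kcal/mol around the electronic barrier less 3.0 kcal/mol took in at least four in five of these steps: keep it for a further step. For this step the median correction gives 42.6 kcal/mol, the computed barrier 42.6 kcal/mol: a gap of 0.0 kcal/mol, inside the margin.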